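`CC(=O)OC[C:8]1=[CH:3][C@H:7](C)[N:4]=[N:9][CH2:6]1`

C7 of the six-membered ring bears a methyl group and a hydrogen, and it is bonded to N4 and to the alkene carbon C3. C6 is a plain methylene, bonded to N9 and to C8. C8 is the second alkene carbon, and it carries a side chain in which a methylene links the ring to the ester group. N4 and N9 are joined by a double bond. The ring thus holds two double bonds, one between C8 and C3 and one between N4 and N9, with the saturated carbons C7 and C6 linking them. The step as drawn is `CC(=O)OC[C:8]1=[CH:3][C@H:7](C)[N:4]=[N:9][CH2:6]1>>CC(=O)OC[C:8](/[CH:3]=[CH:7]\C)=[CH2:6].[N:4]#[N:9]`. As drawn, from left to right, this step is a retro-Diels-Alder loss of dinitrogen from a 3,6-dihydropyridazine to a diene.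

Reading across the arrow, two bonds break: C7-N4 and C6-N9. C7-C3 rises to a double bond, C8-C6 rises to a double bond, and C3-C8 drops to a single bond. The two nitrogens leave as dinitrogen, their bond going from double to triple. C7 is a stereocentre in the reactant and an alkene carbon in the diene, where it still carries the methyl group. C6 becomes the terminal methylene on C8. The ester group takes part in none of the drawn bond changes, and its side chain stays on C8.

From these structures alone one would expect a single concerted event, with no intermediate anywhere along the path. The forecaster reasoned that the loss of dinitrogen and the gain of a conjugated diene would make the step strongly downhill. It concluded that the transition state should come early, and that the nitrogen-nitrogen bond would then be only partly tightened. The two breaking bonds were expected to differ. The forecaster thought that the electron-releasing methyl group on C7 would ease the loosening of C7-N4. The side chain on C8 was thought to offer C6 little help, and the forecaster inferred that C7-N4 would change ahead of C6-N9. The forecaster argued that the formation of dinitrogen would keep the barrier below that of a cleavage into two hydrocarbon fragments.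

These questions call for the computed path. The level is B3LYP-D3(BJ)/def2-SVP in the gas phase and the energies are given in electronic energy, unless something else is named; a barrier is counted from the minimum at the reactant end of the path. The charges are IAO charges and the bond orders are of Wiberg's kind, in the IAO basis. Along the path, the lengths and bond orders of C7-N4 and C6-N9 are the quantities to follow.

The reactant end of the path comes first. The atoms to watch are C7 and C6, the carbons that tie the nitrogen pair into the ring. In the calculation, at 3% of the stretch of the path in which the bonds change the electronic energy at B3LYP-D3(BJ)/def2-SVP in the gas phase is 3.6 kcal/mol above the minimum at the reactant end of the path, with C7-N4 at 1.58 Å (bond order 0.88), C6-N9 at 1.56 Å (0.90).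

Where along this stretch does the energy reach its maximum? The transition state lies at 32% of the stretch of the path in which the bonds change. The blind forecast that the transition state would be early does not hold: judged by how far the bond changes have come, the transition state is central.

How high does that transition state stand? The climb comes out as a 12.5 kcal/mol barrier in electronic energy above the minimum at the reactant end of the path at B3LYP-D3(BJ)/def2-SVP in the gas phase, next to a 16.3 kcal/mol barrier in electronic energy above the minimum at the reactant end of the path at ωB97M-V/def2-TZVP//B3LYP-D3(BJ)/def2-SVP in the gas phase. On the height of the climb, the blind forecast of 28.0 kcal/mol for the barrier in electronic energy above the minimum at the reactant end of the path at B3LYP-D3(BJ)/def2-SVP in the gas phase was 15.5 kcal/mol too high. As to the form of the profile, the blind forecast that the path would run in one stage holds: the path runs in one stage.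

Which of the two carbon-nitrogen bonds moves first? At the transition state, C7-N4 and C6-N9 are about equally far along. For the midpoints of the two changes, C7-N4 is half changed at 37% of the stretch of the path in which the bonds change, and C6-N9 is half changed at 38% of that stretch. The blind forecast that C7-N4 would change before C6-N9 along the path does not hold: along the path C7-N4 and C6-N9 change together.

The next place to look is the product side of the transition state, at the same two carbon-nitrogen bonds. At 51% of the stretch of the path in which the bonds change the electronic energy at B3LYP-D3(BJ)/def2-SVP in the gas phase is 6.1 kcal/mol above the minimum at the reactant end of the path, with C7-N4 at 2.07 Å (bond order 0.28), C6-N9 at 2.04 Å (0.30). At 51% of that stretch the path is not yet at its end: the energy there lies 37.4 kcal/mol above the minimum at the product end of the path. The step as a whole has a -31.3 kcal/mol reaction energy in electronic energy between the minima at the two ends of the path at B3LYP-D3(BJ)/def2-SVP in the gas phase.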